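`Cl[C:9][CH2:8]C1CCCC1`

What does swapping the cyclopentyl group on C8 for a fluorine atom do to this hydrogen shift?

Let us begin with the two drawings. The cyclopentyl member is `Cl[C:9][CH2:8]C1CCCC1>>Cl/[CH:9]=[CH:8]/C1CCCC1`, and the fluoro member is `F[CH2:8][C:9][Cl:6]>>F/[CH:8]=[CH:9]/[Cl:6]`. Read them atom by atom. In each reactant, C9 has two neighbours, a chlorine atom and C8. C8 carries H8, a second hydrogen and the group that varies. The cyclopentyl group is a saturated ring of five carbon atoms, and the fluoro member has one fluorine atom in its place. The chlorine on C9 stays the same in both.

Now follow the hydrogen. H8 moves from C8 to C9, so H8-C8 breaks and H8-C9 forms. C8-C9 rises to a double bond. The change therefore sits directly on a reacting atom, the one that gives up H8.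

That leaves three questions open. What happens to the barrier? What happens at the transition state, especially on C8? And where does each step end?

Take the barrier to begin with, and here is the convention for the energies: here the level is ωB97M-V/def2-TZVP//B3LYP-D3(BJ)/def2-SVP in the gas phase, energies are told in electronic energy and a barrier is measured from the minimum at the reactant end of the path, save where something else is named. Going from the cyclopentyl member to the fluoro member raises the barrier in electronic energy above the minimum at the reactant end of the path at ωB97M-V/def2-TZVP//B3LYP-D3(BJ)/def2-SVP in the gas phase by 2.2 kcal/mol, from 8.6 kcal/mol to 10.8 kcal/mol.

Next, look inside each saddle point. For this part, bond orders are Wiberg bond orders in the IAO basis and charges are IAO charges, at B3LYP-D3(BJ)/def2-SVP. The change was made on C8. The bond to ask about next is H8-C8, and then H8-C9. How far has each come, and how evenly do they move? In the calculation, the two members are about the same in the mean share of their change in bond order that the two forming and breaking bonds have made, the charge on H8, the charge on C9 and the synchronicity, all at the transition state. As for the place of the saddle point on the path, the transition state is central in both members.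

What, then, sits on the atom that carries the group? Here the charge on C8 at the transition state of the cyclopentyl member, -0.10 e, is more negative than that at the transition state of the fluoro member, 0.16 e.

Now the far end of the path, where each product stands with its new double bond. For these two steps, the reaction energy in electronic energy between the minima at the two ends of the path at ωB97M-V/def2-TZVP//B3LYP-D3(BJ)/def2-SVP in the gas phase for the cyclopentyl member, -58.1 kcal/mol, is lower than that for the fluoro member, -56.7 kcal/mol.

One last look at the barriers, this time from the geometry calculations. There the cyclopentyl member has a barrier of 9.5 kcal/mol in electronic energy above the minimum at the reactant end of the path at B3LYP-D3(BJ)/def2-SVP in the gas phase for the cyclopentyl member. The fluoro member has a barrier of 10.5 kcal/mol in electronic energy above the minimum at the reactant end of the path at B3LYP-D3(BJ)/def2-SVP in the gas phase for the fluoro member.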